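`[H]/N=C\[CH:6]([OH:5])[C:8](O)=[O:7]`

The ring of atoms in which the bonds change has six reacting atoms at the saddle point, C6, H6, C8, O7, H5 and O5, in this step: `[H]/N=C\[CH:6]([OH:5])[C:8](O)=[O:7]>>[H]/N=C\[C:6](=[O:5])[CH:8](O)[OH:7]`. The steps of one class all share one pattern of changing bonds between the same elements; in this step a carbon-hydrogen bond forms, a hydrogen-oxygen bond forms, a carbon-hydrogen bond breaks, a hydrogen-oxygen bond breaks, a carbon-oxygen single bond becomes a double bond and a carbon-oxygen double bond becomes a single bond; the members are steps that start from one molecule, taken from two public data sets and computed anew. Of a structure only the changing bonds, and which of them have an atom in common, decide on membership; 10 non-hydrogen atoms is the largest member's size.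

The reactant is a short open chain of three carbons with a nitrogen at one end. An imine group, a carbon double-bonded to a nitrogen that carries one hydrogen, is joined to C6. C6 carries H6 and the hydroxyl group O5-H5, and it is bonded to C8. C8 is the carbon of a carboxylic acid group: its double bond goes to O7, and it also bears a hydroxyl oxygen that has no label. On the carbon side, C6-H6 breaks and C8-H6 forms. On the oxygen side, O5-H5 breaks and O7-H5 forms. C6-O5 rises to a double bond and C8-O7 drops to a single bond. The product is new at two carbons: C6 is a ketone carbon with a double bond to O5, and C8 bears the former H6 and two hydroxyl groups, one of them O7-H5.

The two barriers are taken from the minimum at the reactant end of the path; one level serves throughout, B3LYP-D3(BJ)/def2-SVP in the gas phase, for geometries and harmonic frequencies too; in this class one molecule passes through the saddle point. Zero-point energy is what a molecule's vibrations keep at absolute zero; a barrier takes in its change from starting point to saddle point. With zero-point energy the barrier of this step reads 51.6 kcal/mol, in electronic energy 55.7 kcal/mol: they differ by the correction, -4.1 kcal/mol. Counted over 76 of the class's steps, the correction has a median of -4.2 kcal/mol; the middle four fifths reach from -5.1 kcal/mol to -3.3 kcal/mol; the step told here lies inside that range. Taking 4.2 kcal/mol off the electronic barrier of each of these steps gave the one with zero-point energy to within 0.9 kcal/mol in at least four cases in five: the margin to keep. Applied here the rule yields 51.5 kcal/mol, the calculation 51.6 kcal/mol; that leaves 0.1 kcal/mol, which is inside the margin.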